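Two new bonds have to be made in the reaction `CC(C)[C:7]#[N+:8][CH2-:1].C[N:5]=[CH2:9]>>CC(C)[C:7]1=[N:8][CH2:1][N:5](C)[CH2:9]1`: C7-C9 and C1-N5. No bond is drawn as breaking, but C9-N5 drops to a single bond. C1-N8 is drawn as a single bond on both sides of the arrow. The triple bond of the nitrile ylide `[CH2-:1][N+:8]#[C:7]C(C)C` is a double bond in the product `CC(C)[C:7]1=[N:8][CH2:1][N:5](C)[CH2:9]1`, and the chain of that ylide runs from C7 through N8 to C1. C7 carries the isopropyl group, and C1 is a methylene end. In the imine `[CH2:9]=[N:5]C`, C9 is a methylene end and N5 carries the methyl group. The new bonds tie each end of the ylide chain to one atom of the imine: C7 to C9 and C1 to N5. Each partner keeps its substituent: the isopropyl group stays on C7 and the methyl group on N5. The product holds a five-membered ring. Its ring atoms run C7, N8, C1, N5, C9 and back to C7, with the double bond between C7 and N8. The step drawn here, read from left to right, is a 1,3-dipolar cycloaddition of a nitrile ylide to an imine.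

For the path that joins these structures, unless something else is named, an energy here is an electronic energy at B3LYP-D3(BJ)/def2-SVP in the gas phase and a barrier is counted from the complex of the two partners. Bond orders are Wiberg bond orders in the IAO basis. The atoms to look at on the way are C7 and C9, and C1 and N5. 1% of the way along the stretch of the path in which the bonds change, the electronic energy at B3LYP-D3(BJ)/def2-SVP in the gas phase lies 4.4 kcal/mol above the complex of the two partners; C7-C9 measures 2.74 Å (bond order 0.07), C1-N5 measures 2.97 Å (0.04). Where on the path does the transition state lie? The transition state is reached at 45% of the stretch of the path in which the bonds change. How high does it stand? The climb comes out as an 8.8 kcal/mol barrier at B3LYP-D3(BJ)/def2-SVP in the gas phase, in electronic energy, above the complex of the two partners, with a 9.5 kcal/mol barrier at ωB97M-V/def2-TZVP//B3LYP-D3(BJ)/def2-SVP in the gas phase, in electronic energy, above the complex of the two partners beside it. How far have the two forming bonds come at that point? The two forming bonds have made 26% of their change in bond order at the transition state, on average: by that measure (under 40% early, over 60% late) it is early; where it lies on the way, in per cent of the stretch, is another measure.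

Do C7-C9 and C1-N5 change together or one after the other? Along the path C7-C9 and C1-N5 change together. For each bond, C7-C9 is half changed at 59% of the stretch of the path in which the bonds change, and C1-N5 is half changed at 63% of that stretch. Along the path the bonds change in one stage. Next to look at are C7-C9 and C1-N5, on the descent from the saddle point. 99% of the way along the stretch of the path in which the bonds change, the electronic energy at B3LYP-D3(BJ)/def2-SVP in the gas phase lies 43.3 kcal/mol below the complex of the two partners; C7-C9 measures 1.69 Å (bond order 0.92), C1-N5 measures 1.58 Å (0.94). At 99% of that stretch the path is not yet at its end: the energy there lies 13.5 kcal/mol above the minimum at the product end of the path. The calculation gives a -56.8 kcal/mol reaction energy at B3LYP-D3(BJ)/def2-SVP in the gas phase, in electronic energy, between the minima at the two ends of the path. On the same geometries the more reliable ωB97M-V/def2-TZVP gives this step a reaction energy of -64.7 kcal/mol.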